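`[Cl-:3].C[N+:8](C)(C)[CH2:9]c1ccc(F)cc1`

Look first at what hangs on the reacting carbon. C9 is a benzylic methylene: it carries two hydrogens, the ring and N8. That nitrogen has three methyl groups on it and a formal positive charge. The ring holds one fluorine, para to C9. The other partner is a bare chloride, Cl3, with a formal negative charge. The reaction as drawn is `[Cl-:3].C[N+:8](C)(C)[CH2:9]c1ccc(F)cc1>>Fc1ccc([CH2:9][Cl:3])cc1.C[N:8](C)C`.

As drawn, from left to right, this step is a bimolecular nucleophilic substitution at an onium salt by an anion.

Cl3-C9 forms and C9-N8 breaks, so a cation and an anion go in and two neutral molecules come out.

The forecaster reasoned that solvation would dominate the energetics. It expected a polar continuum to stabilise both ions strongly and the two neutral products only weakly. The forecaster thought that the loss of ion solvation would nearly cancel the gain from neutralising the charges. It concluded that the step should run uphill. The forecaster reasoned that the barrier should exceed that reaction energy. It expected the forward barrier to be the intrinsic barrier of the substitution plus the uphill reaction energy.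

Turning to the calculation, here the level is ωB97M-V/def2-TZVP//B3LYP-D3(BJ)/ma-def2-SVP (with p functions on hydrogen) in a conductor-like polarizable continuum model of acetonitrile, energies are told in electronic energy and a barrier is measured from the separated molecules, save where something else is named; the geometries were optimised in that medium too. For the saddle point of this step the calculation finds a barrier that comes to 29.1 kcal/mol above the separated molecules, in electronic energy at ωB97M-V/def2-TZVP//B3LYP-D3(BJ)/ma-def2-SVP (with p functions on hydrogen) in a conductor-like polarizable continuum model of acetonitrile. As for the height, the blind forecast of 25.0 kcal/mol for the barrier in electronic energy above the separated molecules at ωB97M-V/def2-TZVP//B3LYP-D3(BJ)/ma-def2-SVP (with p functions on hydrogen) in a conductor-like polarizable continuum model of acetonitrile lies 4.1 kcal/mol under the calculated value.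

A chemist who sees one barrier quoted should ask what kind of energy stands behind it, since one saddle point can carry several numbers, all correct. Start from the bare electronic energy above and walk along the ladder of energies. The first rung is a barrier that comes to 25.6 kcal/mol above the separated molecules, in electronic energy with zero-point energy at ωB97M-V/def2-TZVP//B3LYP-D3(BJ)/ma-def2-SVP (with p functions on hydrogen) in a conductor-like polarizable continuum model of acetonitrile. The next rung holds a barrier that comes to 26.0 kcal/mol above the separated molecules, in enthalpy at ωB97M-V/def2-TZVP//B3LYP-D3(BJ)/ma-def2-SVP (with p functions on hydrogen) in a conductor-like polarizable continuum model of acetonitrile. Moving on to free energy brings a barrier that comes to 31.7 kcal/mol above the separated molecules, in free energy (harmonic, 1 atm) at ωB97M-V/def2-TZVP//B3LYP-D3(BJ)/ma-def2-SVP (with p functions on hydrogen) in a conductor-like polarizable continuum model of acetonitrile. The low modes get their own treatment in a barrier that comes to 32.4 kcal/mol above the separated molecules, in free energy (low modes after Grimme, 1 atm) at ωB97M-V/def2-TZVP//B3LYP-D3(BJ)/ma-def2-SVP (with p functions on hydrogen) in a conductor-like polarizable continuum model of acetonitrile.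

One choice is still open on this ladder. The standard state of a dissolved species is the fixed reference pressure or concentration at which its free energy is quoted. The molar reference brings a barrier that comes to 29.8 kcal/mol above the separated molecules, in free energy (harmonic, 1 M) at ωB97M-V/def2-TZVP//B3LYP-D3(BJ)/ma-def2-SVP (with p functions on hydrogen) in a conductor-like polarizable continuum model of acetonitrile. With the low-mode treatment, that same reference brings a barrier that comes to 30.5 kcal/mol above the separated molecules, in free energy (low modes after Grimme, 1 M) at ωB97M-V/def2-TZVP//B3LYP-D3(BJ)/ma-def2-SVP (with p functions on hydrogen) in a conductor-like polarizable continuum model of acetonitrile.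

So far every count began from chloride and the ammonium ion as separated molecules. The other place to start is the complex that the two partners form at the reactant end of the path. In bare electronic energy that start gives a barrier that comes to 36.3 kcal/mol above the complex of the two partners, in electronic energy at ωB97M-V/def2-TZVP//B3LYP-D3(BJ)/ma-def2-SVP (with p functions on hydrogen) in a conductor-like polarizable continuum model of acetonitrile. In molar free energy the same start gives a barrier that comes to 32.3 kcal/mol above the complex of the two partners, in free energy (harmonic, 1 M) at ωB97M-V/def2-TZVP//B3LYP-D3(BJ)/ma-def2-SVP (with p functions on hydrogen) in a conductor-like polarizable continuum model of acetonitrile. Setting the two zeros side by side, counted from the complex of the two partners the barrier in electronic energy at B3LYP-D3(BJ)/ma-def2-SVP (with p functions on hydrogen) in a conductor-like polarizable continuum model of acetonitrile is 4.6 kcal/mol higher than counted from the separated molecules. One caution: in a basis of this size each partner borrows the other's basis functions once the two are close, which lowers the complex and the transition state by a few kcal/mol against the separated molecules (basis-set superposition).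

What remains is where the step leads. The step has a reaction energy of 19.8 kcal/mol between the separate, relaxed molecules of the two sides, in electronic energy at ωB97M-V/def2-TZVP//B3LYP-D3(BJ)/ma-def2-SVP (with p functions on hydrogen) in a conductor-like polarizable continuum model of acetonitrile. The blind forecast of 7.0 kcal/mol for the reaction energy in electronic energy between the separate, relaxed molecules of the two sides at ωB97M-V/def2-TZVP//B3LYP-D3(BJ)/ma-def2-SVP (with p functions on hydrogen) in a conductor-like polarizable continuum model of acetonitrile lies 12.8 kcal/mol under the calculated value. The path spans a reaction energy of 23.5 kcal/mol between the minima at the two ends of the path, in electronic energy at ωB97M-V/def2-TZVP//B3LYP-D3(BJ)/ma-def2-SVP (with p functions on hydrogen) in a conductor-like polarizable continuum model of acetonitrile. The same two minima show a reaction energy of 27.5 kcal/mol between the minima at the two ends of the path, in electronic energy at B3LYP-D3(BJ)/ma-def2-SVP (with p functions on hydrogen) in a conductor-like polarizable continuum model of acetonitrile.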